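Two reactions for these notes: `COc1cccc([C:1]2=[CH:7][CH:3]=[CH:5][CH2:6][S:8]2)c1>>COc1cccc([C:1](/[CH:7]=[CH:3]\[CH:5]=[CH2:6])=[S:8])c1` and `COC(=O)[C:1]1=[CH:7][CH:3]=[CH:5][CH2:6][S:8]1>>COC(=O)[C:1](/[CH:7]=[CH:3]\[CH:5]=[CH2:6])=[S:8]`.

One class holds both reactions shown: taken from left to right as drawn, either one is a six-electron ring opening of a 2H-thiopyran, in which the bond from sulfur to the saturated ring carbon breaks, to an open-chain thiocarbonyl compound with a cis middle double bond.

Same in both: the left-hand side is a six-membered ring of one sulfur and five carbons, with two carbon-carbon double bonds and one saturated ring carbon, and the right-hand side is an open chain with a thiocarbonyl group at one end and a methylene group at the other. The ring atoms run S8, C1, C7, C3, C5, C6 and back to S8. S8-C6 breaks, and the two ends of the chain are then S8 and C6. S8-C1 rises to a double bond. C3-C7 rises to a double bond. C6-C5 rises to a double bond. C7-C1 drops to a single bond, and C5-C3 drops to a single bond. The one group that is changed stands on C1: the 3-methoxyphenyl member carries a 3-methoxyphenyl ring there, the methoxycarbonyl member a methoxycarbonyl group. On both sides that group sits directly on an atom whose bonds change: C1 is the ring carbon bonded to S8 on the left-hand side and the thiocarbonyl carbon on the right-hand side.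

The level B3LYP-D3(BJ)/def2-SVP and the gas phase are common to the four reaction energies; the structures of reactants and products were optimised once, at B3LYP-D3(BJ)/def2-SVP, and their harmonic frequencies come from that level too; one definition serves both members: right-hand side less left-hand side, taken between the reactant and the product, each at its lowest located minimum; a difference of 1.0 kcal/mol or less is too close to call; above that, the lower reaction energy is the more negative or less positive one; each free energy is that of ideal gases at 1 atm and 298.15 K.

For the reaction energy in electronic energy the calculation returns 15.2 kcal/mol for the 3-methoxyphenyl member and 19.2 kcal/mol for the methoxycarbonyl member: the 3-methoxyphenyl member is lower in reaction energy by 4.0 kcal/mol.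

In free energy the reaction energy of the 3-methoxyphenyl member is 12.8 kcal/mol and that of the methoxycarbonyl member 16.5 kcal/mol: a difference of 3.7 kcal/mol, and the 3-methoxyphenyl member lies lower.

Run the methoxycarbonyl member's reaction forwards and the 3-methoxyphenyl member's backwards, on paper: the energy of that exchange is the methoxycarbonyl member's reaction energy less the 3-methoxyphenyl member's.

Between electronic energy and free energy the shifts in reaction energy are -2.4 kcal/mol for the 3-methoxyphenyl member, -2.7 kcal/mol for the methoxycarbonyl member; that takes the difference from +4.0 kcal/mol to +3.7 kcal/mol: a change of 0.3 kcal/mol.

For 222 pairs from 205 reactions of the class, the median shift of a reaction energy is 2.8 kcal/mol in size, the median change of a difference 0.3 kcal/mol; eight in ten differences change by 0.6 kcal/mol or less; a lower member can be named in electronic energy in 181 pairs: in free energy the same member is lower in 171, the other in none, and the call is too close in 10; this pair is part of that count.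

If a further pair from the class is to be judged, estimate the difference in free energy by the one in electronic energy; eight times out of ten the two lie within 0.6 kcal/mol; in 171 of the 181 ranked pairs the lower member stays the same; one reaction energy alone shifts by 2.8 kcal/mol in the median, at least double the 0.3 kcal/mol of a difference; the counts compare one setting with the other and give no verdict on the harmonic treatment.

In this pair the difference changes by 0.3 kcal/mol, within the rule's 0.6 kcal/mol; the ranking is the same both times: the 3-methoxyphenyl member lies lower in electronic energy and in free energy.

How often such an estimate holds was counted on some computed cases of the class; for further cases it may hold less often.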